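Which bonds have to be made and broken in `O=[C:1]([CH:2]=[N+:5]=[N-:6])[CH2:3]COC(F)(F)F>>[N:6]#[N:5].O=[C:1]=[CH:2][CH2:3]COC(F)(F)F`, and between which labelled atoms?

The one new bond is C3-C2, and two bonds are lost: C3-C1 and C2-N5. The step drawn here, read from left to right, is a Wolff rearrangement.

The left side holds a single molecule, a diazo ketone. Its carbonyl carbon C1 bears the oxygen and has two carbon neighbours, C2 and C3. C2 is the diazo carbon: it carries one hydrogen and is joined to N5, which has the formal plus charge, while the terminal N6 has the formal minus charge. C3 is a methylene carbon, joined through another methylene carbon to an ether oxygen that bears the trifluoromethyl group.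

The right side holds two molecules. One is dinitrogen, built from N5 and N6; their bond is drawn double on the left and triple on the right. The other is a ketene. In it C3 has passed from C1 to C2, and C1-C2 rises to a double bond. C1 now has two neighbours, the oxygen and C2, each joined to it by a double bond, and C2 bears its hydrogen and C3.

Electronic energies in the gas phase are used throughout; a reaction energy is the difference between the separate, relaxed molecules of the two sides; the two levels differ in how the energy is computed, not in the structures: the geometries are those of B3LYP-D3(BJ)/def2-SVP.

This step's reaction energy is -32.1 kcal/mol at M06-2X/def2-TZVP and -33.5 kcal/mol at ωB97M-V/def2-TZVP; the shift is -1.4 kcal/mol.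

In this class, with 110 steps counted, the median shift is -1.4 kcal/mol, with eight of ten between -1.6 kcal/mol and -1.2 kcal/mol; this step, one of those counted, lies inside that span.

As to a further step of the class, its reaction energy at M06-2X/def2-TZVP less 1.4 kcal/mol stands for the one at ωB97M-V/def2-TZVP, usually to within 0.2 kcal/mol, that span's farthest reach from its median; it is the shift's spread that the margin measures: how near either level comes to the true value is another matter.

Worked on this step, -32.1 kcal/mol less 1.4 kcal/mol makes -33.5 kcal/mol: the value at ωB97M-V/def2-TZVP, to the tenth.

How often such an estimate holds was counted on some computed cases of the class; for further cases it may hold less often.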